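I start with what the forecaster had in front of it. It had two drawn molecules and the bonds that change. It had the question, too. It had no number from the calculation. I look at the same drawing and name what I see. Partner A is `O/[CH:7]=[C:5](/[OH:8])NO`, which bears H8, C5, C7 and O8, and partner B is `[CH2:9]=[CH:2]C`, which bears C2 and C9. On partner A, C7 carries a hydroxyl group and a double bond to C5. C5 carries the hydroxylamino group and O8. O8 carries H8. On partner B, C2 carries the methyl group and a double bond to the end carbon C9. Now the changes, one at a time. C9-H8 forms. C7-C2 forms. O8-H8 breaks. C5-O8 rises to a double bond. C7-C5 drops to a single bond. C2-C9 drops to a single bond. I walk round the reacting atoms: H8, O8, C5, C7, C2, C9. That makes a ring of six atoms at the transition state. I commit to that ring and move on.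

Now the forecaster's reasoning. The forecaster reasoned that propene carried no group to lower its acceptor orbital. It expected the step to pay for distorting both partners. The forecaster thought that turning the enol into a carbonyl should release energy, and that this release should keep the barrier from climbing further. The forecaster inferred a figure for the barrier from these two points. The hydrogen transfer should be roughly midway. The forecaster pictured O8-H8 stretched beyond its normal length. It expected C9-H8 to be still long. The forecaster concluded that the transition state would be central.

I turn to the calculation. The saddle point has a single imaginary frequency of 1111i cm-1. Which bonds take part in that mode? Of the stretching of the three forming and breaking bonds in the imaginary mode, C9-H8 makes up 53%. Of the stretching of the three forming and breaking bonds in the imaginary mode, O8-H8 makes up 45%. Of the stretching of the three forming and breaking bonds in the imaginary mode, C7-C2 makes up 2%. Along the path the bonds change in one stage.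

I settle the hydrogen's two contacts next, beginning at the oxygen. The path opens with an O8-H8 distance of 0.97 Å at the reactant end of the path. The saddle point then has an O8-H8 distance of 1.16 Å at the transition state. The forecast of 1.20 Å for O8-H8 came out 0.04 Å too long, which counts as a hit.

Then the carbon that receives the hydrogen. The path closes with a C9-H8 distance of 1.10 Å at the product end of the path. At the saddle point I find a C9-H8 distance of 1.46 Å at the transition state. The forecast of 1.45 Å for C9-H8 came out 0.01 Å too short, which counts as a hit.

The new carbon-carbon contact comes next. The optimised saddle point has a C7-C2 distance of 2.29 Å, and the path closes with a C7-C2 distance of 1.54 Å at the product end of the path.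

Now the frontier orbitals of the two partners. The calculation places the HOMO of partner A at -5.2 eV at B3LYP-D3(BJ)/def2-SVP and the LUMO of partner A at 0.6 eV at B3LYP-D3(BJ)/def2-SVP. Next come the HOMO of partner B at -7.0 eV at B3LYP-D3(BJ)/def2-SVP and the LUMO of partner B at 0.4 eV at B3LYP-D3(BJ)/def2-SVP. The gap from the HOMO of partner A to the LUMO of partner B at B3LYP-D3(BJ)/def2-SVP, 5.6 eV, is smaller than the gap from the HOMO of partner B to the LUMO of partner A at B3LYP-D3(BJ)/def2-SVP, 7.7 eV.

How high is the climb? Barriers are counted from the complex of the two partners; unless something else is named they are given in electronic energy, in the gas phase, at ωB97M-V/def2-TZVP//B3LYP-D3(BJ)/def2-SVP. The barrier in electronic energy above the complex of the two partners in the gas phase, always with the saddle point and the minima on both sides as optimised at B3LYP-D3(BJ)/def2-SVP, comes to 19.6 kcal/mol at B3LYP-D3(BJ)/def2-SVP, 24.0 kcal/mol at M06-2X/def2-TZVP and 24.7 kcal/mol at ωB97M-V/def2-TZVP. The blind forecast of 30.0 kcal/mol for the barrier in electronic energy above the complex of the two partners at ωB97M-V/def2-TZVP//B3LYP-D3(BJ)/def2-SVP in the gas phase came out 5.3 kcal/mol too high.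

Now the step as a whole. The calculation puts a -47.2 kcal/mol reaction energy in electronic energy between the minima at the two ends of the path at ωB97M-V/def2-TZVP//B3LYP-D3(BJ)/def2-SVP in the gas phase on it.

I still need a measure for the bonds at the saddle point. Charges are IAO charges and bond orders are Wiberg bond orders in the IAO basis, at B3LYP-D3(BJ)/def2-SVP. The hydrogen comes in as H8 with a charge of 0.35 e at the reactant end of the path, and the saddle point has H8 with a charge of 0.27 e at the transition state. The end carbon of propene comes in as C9 with a charge of -0.32 e at the reactant end of the path, and the saddle point has C9 with a charge of -0.43 e at the transition state.

Now the bonds themselves. For the three that form or break, I read a C9-H8 bond order of 0.37, a C7-C2 bond order of 0.32 and an O8-H8 bond order of 0.50. For the other three, I read a C5-O8 bond order of 1.25, a C7-C5 bond order of 1.40 and a C2-C9 bond order of 1.45.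

I put each forming or breaking bond on its own scale. C9-H8 stands at 38% of its change in bond order. C7-C2 stands at 33% of its change in bond order. O8-H8 stands at 39% of its change in bond order. One figure remains for the three as a group. The three forming and breaking bonds have made 37% of their change in bond order on average. That leaves the look of the saddle point. The blind forecast that the transition state would be central does not hold: this is an early transition state.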